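`C[C:4](C)([CH3:8])[C@H:2](N)[CH:7]=O`

Let me start with what is drawn. C2 is the centre of the molecule. It carries an amino group, one hydrogen, the formyl carbon C7 and the quaternary carbon C4. C4 is a tert-butyl carbon: three methyl groups sit on it, and one of them is labelled C8. C7 has its oxygen and its hydrogen.

Now the reaction: `C[C:4](C)([CH3:8])[C@H:2](N)[CH:7]=O>>C[C:4](C)=[CH:2]N.O=[CH:7][CH3:8]`. I read the two sides atom by atom. On the right, C4 has lost C8 and stands doubly bonded to C2. The amino group has stayed on C2. In the other fragment C8 sits on C7, beside the oxygen. So the methyl C8 has moved from C4 to C7. C8-C7 forms. C4-C8 breaks. C2-C7 breaks. C4-C2 rises to a double bond. One molecule gives two. The reacting atoms C2, C4, C8 and C7 form a ring of four atoms at the transition state.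

Before any number, I ask what one would expect from these structures. The forecaster reasoned that a carbon moving through so tight an array would have very poor orbital overlap. It reasoned that nothing on the molecule would stabilise that migration. The methyl would have to leave a quaternary centre and attack a carbonyl carbon that should be only weakly electrophilic without acid. From this the forecaster inferred its figure for the barrier.

The sequence comes next. The forecaster reasoned that C4-C8 would lengthen before C8-C7 was substantially formed. Partial negative character on C8 should be drawn toward C7. Partial positive character on C4 should be relieved by the amino-bearing C2. C2-C7 would only start to stretch near the transition state and would break afterward. The forecaster expected a central transition state. The forecaster expected a path of two stages through that one transition state: methyl transfer, then carbon-carbon cleavage.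

I commit to none of that yet. Now I turn to the calculation. I need a convention for the energies. Unless something else is named, an energy here is an electronic energy at B3LYP-D3(BJ)/def2-SVP in the gas phase, and a barrier is counted from the minimum at the reactant end of the path. I also need one for the bonds. Bond orders are Wiberg bond orders in the IAO basis and charges are IAO charges.

The first question is the height of the climb. The climb comes out as a 78.4 kcal/mol barrier in electronic energy above the minimum at the reactant end of the path at B3LYP-D3(BJ)/def2-SVP in the gas phase. Beside it stands an 81.9 kcal/mol barrier in electronic energy above the minimum at the reactant end of the path at ωB97M-V/def2-TZVP//B3LYP-D3(BJ)/def2-SVP in the gas phase. The blind forecast of 72.0 kcal/mol for the barrier in electronic energy above the minimum at the reactant end of the path at B3LYP-D3(BJ)/def2-SVP in the gas phase was 6.4 kcal/mol too low.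

The height is done, so I move on to its place on the path. Where does the top sit? The transition state lies at 46% of the stretch of the path in which the bonds change. Here I look at the three changing bonds in the ring. At 46% of the stretch of the path in which the bonds change the electronic energy at B3LYP-D3(BJ)/def2-SVP in the gas phase is 78.4 kcal/mol above the minimum at the reactant end of the path, with C8-C7 at 1.91 Å (bond order 0.56), C4-C8 at 2.30 Å (0.30), C2-C7 at 1.61 Å (0.80). The blind forecast that the transition state would be central holds: judged by how far the bond changes have come, the transition state is central.

Next I want the sequence. Which bonds move ahead of C2-C7? Along the path C8-C7 changes before C2-C7, and along the path C4-C8 changes before C2-C7. The remaining pair is C4-C8 and C8-C7. For that pair, the blind forecast that C4-C8 would change before C8-C7 along the path has the numbers leaning in its favour: the bond orders at the transition state put C4-C8 ahead, though it does not lead by enough on every measure for a firm call. The forecast that the path would run in two stages does not hold: along the path the bonds change in one stage.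

I move past the top now. I look again at the same three bonds, near the close of the stretch. At 99% of the stretch of the path in which the bonds change the electronic energy at B3LYP-D3(BJ)/def2-SVP in the gas phase is 28.8 kcal/mol above the minimum at the reactant end of the path, with C8-C7 at 1.52 Å (bond order 1.00), C4-C8 at 2.64 Å (0.01), C2-C7 at 2.27 Å (0.13). At 99% of that stretch the path is not yet at its end: the energy there lies 17.6 kcal/mol above the minimum at the product end of the path. The step as drawn carries an 11.2 kcal/mol reaction energy in electronic energy between the minima at the two ends of the path at B3LYP-D3(BJ)/def2-SVP in the gas phase.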